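The forecaster pictured a ketene meeting an aldehyde to give a four-membered lactone ring. Partner A is `O=[C:7]=[CH:2]Cl`, which bears C2 and C7, and partner B is `[O:8]=[CH:5]CF`, which bears C5 and O8. I note what is drawn. Chlorine stands on C2. The fluoromethyl group stands on C5. C2-C5 forms. C7-O8 forms. C2-C7 drops to a single bond. C5-O8 drops to a single bond. The drawn product is a four-membered ring.

Now I follow the forecaster's reasoning. The forecaster reasoned that C7 would be the electrophilic site because of its cumulated double bonds. It reasoned that a lone pair on O8 would be the natural nucleophile to engage that site. The forecaster expected C7-O8 to be rather short at the transition state. The forecaster expected C2-C5 to be clearly longer and only partly made. The forecaster judged that one bond would be quite advanced while the other would be only partly made. The forecaster concluded that the transition state would be central.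

The height of the barrier comes next, and I stay with the same reasoning. The forecaster reasoned that the chlorine on C2 should make the ketene more electrophilic at C7 and should lower the barrier. The forecaster reasoned that the fluoromethyl group on C5 should make the oxygen a poorer donor and should raise the barrier. The forecaster judged that these two effects would roughly cancel. It thought that the cost of forming a four-membered ring from two unactivated partners would remain. It reasoned that bringing two molecules together would add a further cost. It concluded that these remaining costs would make up the barrier.

That is the forecast. Now I turn to the calculation.

I start at the saddle point itself. The calculation locates a transition state with a single imaginary frequency of 372i cm-1. Along the path the bonds change in one stage. I want the forming bonds one at a time. I take C2-C5. The optimised structure has a C2-C5 distance of 2.40 Å at the transition state. The forecast of 2.25 Å for C2-C5 came out 0.15 Å too short, which counts as a hit. The other forming bond is C7-O8. The same structure has a C7-O8 distance of 1.73 Å. The forecast of 1.85 Å for C7-O8 came out 0.12 Å too long, which counts as a hit. Then I move along the path. It arrives at a C2-C5 distance of 1.54 Å at the product end of the path and a C7-O8 distance of 1.37 Å.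

Lengths are settled, so I switch to bond orders. Charges are IAO charges and bond orders are Wiberg bond orders in the IAO basis, at B3LYP-D3(BJ)/def2-SVP. The computed structure has C2-C5 with a bond order of 0.27 at the transition state and C7-O8 with a bond order of 0.47. It also has C2-C7 with a bond order of 1.36 and C5-O8 with a bond order of 1.45. I convert the forming bonds into progress. C2-C5 stands at 28% of its change in bond order, and C7-O8 stands at 43% of its change in bond order. On average the two forming bonds stand at 35% of their change in bond order. The two bonds combine to give a synchronicity of 0.78 at the transition state. Now the look of the transition state. The blind forecast that the transition state would be central does not hold: the transition state is early.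

The frontier orbitals are next. Partner A has the HOMO of partner A at -6.6 eV at B3LYP-D3(BJ)/def2-SVP and the LUMO of partner A at -2.2 eV at B3LYP-D3(BJ)/def2-SVP. Partner B has the HOMO of partner B at -7.5 eV at B3LYP-D3(BJ)/def2-SVP and the LUMO of partner B at -1.3 eV at B3LYP-D3(BJ)/def2-SVP. The gap from the HOMO of partner A to the LUMO of partner B at B3LYP-D3(BJ)/def2-SVP, 5.2 eV, and the gap from the HOMO of partner B to the LUMO of partner A at B3LYP-D3(BJ)/def2-SVP, 5.3 eV, are about the same.

Energies come last, and I fix their terms before I use any. Energies are given in free energy (low modes after Grimme, 1 atm) at M06-2X/def2-TZVP//B3LYP-D3(BJ)/def2-SVP in the gas phase, unless something else is named, and a barrier is counted from the separated molecules. What does it cost to bring each partner into its shape at the saddle point? The electronic distortion energy of partner B at B3LYP-D3(BJ)/def2-SVP in the gas phase, 5.0 kcal/mol, is smaller than that of partner A, 19.3 kcal/mol. Against that stands an electronic interaction energy of -10.7 kcal/mol between the two distorted partners at the transition state at B3LYP-D3(BJ)/def2-SVP in the gas phase. Where does the reaction end? I record a reaction energy in free energy (low modes after Grimme, 1 atm) between the separate, relaxed molecules of the two sides at M06-2X/def2-TZVP//B3LYP-D3(BJ)/def2-SVP in the gas phase that comes to -20.0 kcal/mol. Now the climb. I begin with a 13.5 kcal/mol barrier in electronic energy above the separated molecules at B3LYP-D3(BJ)/def2-SVP in the gas phase. The figure I came for is a 33.5 kcal/mol barrier in free energy (low modes after Grimme, 1 atm) above the separated molecules at M06-2X/def2-TZVP//B3LYP-D3(BJ)/def2-SVP in the gas phase. The blind forecast of 32.0 kcal/mol for the barrier in free energy (low modes after Grimme, 1 atm) above the separated molecules at M06-2X/def2-TZVP//B3LYP-D3(BJ)/def2-SVP in the gas phase came out 1.5 kcal/mol too low, which counts as a hit.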